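The trifluoromethyl member is drawn as `CC[N+:4](=[CH2:8])[O-:7].C[C:6](C)=[CH:2]C(F)(F)F>>CC[N:4]1[CH2:8][C@H:2](C(F)(F)F)[C:6](C)(C)[O:7]1`. The dipole carries an ethyl group on N4 and a bare methylene end at C8. The alkene has two methyl groups on C6, while C2 bears one hydrogen and the trifluoromethyl group. C8-C2 forms and O7-C6 forms, so a ring closes.

The other alkene is `C[C:6](C)=[CH:2]CC#N`. Everything else stays as drawn. The one change is the group on C2, an atom that gains a bond: the carbon bearing the three fluorines stands directly on C2, whereas in the cyanomethyl member a methylene stands between C2 and the cyano group.

What should this change do to the barrier? The forecaster reasoned that the nitrone would add as the nucleophilic partner. It expected a group that lowers the alkene's vacant orbital to speed the addition. The forecaster thought the trifluoromethyl group would pull strongly on the double bond from its place on C2. It expected the methylene to damp the pull of the cyano group. It concluded that the trifluoromethyl member should have the lower barrier and guessed the size of the gap as well.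

What follows is electronic energy at ωB97M-V/def2-TZVP on geometries from B3LYP-D3(BJ)/def2-SVP in the gas phase, with each barrier counted from the separated molecules, wherever nothing else is named. Each member's transition state is the exo one; the endo paths are not compared here. On the order of the two members, the blind forecast that the trifluoromethyl member would have the lower barrier holds: the barrier in electronic energy above the separated molecules at ωB97M-V/def2-TZVP//B3LYP-D3(BJ)/def2-SVP in the gas phase for the cyanomethyl member, 12.3 kcal/mol, is higher than that for the trifluoromethyl member, 10.8 kcal/mol. The blind forecast of 2.0 kcal/mol for the gap by which the trifluoromethyl member would lie below the other, both barriers taken in electronic energy above the separated molecules at ωB97M-V/def2-TZVP//B3LYP-D3(BJ)/def2-SVP in the gas phase, came out 0.5 kcal/mol too large, which counts as a hit. In the calculation, the barrier in electronic energy above the separated molecules at ωB97M-V/def2-TZVP//B3LYP-D3(BJ)/def2-SVP in the gas phase of the cyanomethyl member lies 1.5 kcal/mol above that of the trifluoromethyl member.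

What do the two transition states look like at the atom that carries the change? C8-C2 at the transition state of the cyanomethyl member, 2.19 Å, is shorter than that bond at the transition state of the trifluoromethyl member, 2.23 Å.

And at the other end of the dipole? O7-C6 at the transition state of the cyanomethyl member, 2.14 Å, is longer than that bond at the transition state of the trifluoromethyl member, 2.10 Å.

How evenly do the two new bonds change? The bond orders are of Wiberg's kind, in the IAO basis and the charges are IAO charges, at B3LYP-D3(BJ)/def2-SVP. At the transition state of the trifluoromethyl member, C8-C2 and O7-C6 are about equally far along, and C8-C2 and O7-C6 are about equally far along at the transition state of the cyanomethyl member. And where does the saddle point sit on the path? The transition state is early in both members.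

What charge sits on the two alkene carbons? For C2, the charge on C2 at the transition state of the trifluoromethyl member, -0.27 e, is more negative than that at the transition state of the cyanomethyl member, -0.19 e. The calculation has C6 with a charge of 0.12 e at the transition state of the trifluoromethyl member, beside C6 with a charge of 0.10 e at the transition state of the cyanomethyl member. The two members are about the same in the charge on C8 and the charge on O7, all at the transition state.

Where does the step end? The products are the five-membered rings `CCN1C[C@H](C(F)(F)F)C(C)(C)O1` and `CCN1C[C@@H](CC#N)C(C)(C)O1`. For these two, the reaction energy in electronic energy between the separate, relaxed molecules of the two sides at ωB97M-V/def2-TZVP//B3LYP-D3(BJ)/def2-SVP in the gas phase for the trifluoromethyl member, -37.5 kcal/mol, and that for the cyanomethyl member, -37.3 kcal/mol, are about the same.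

A closing look goes to the barriers on the geometries' own footing: the barrier in electronic energy above the separated molecules at B3LYP-D3(BJ)/def2-SVP in the gas phase for the cyanomethyl member, 7.1 kcal/mol, is higher than that for the trifluoromethyl member, 4.8 kcal/mol.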